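Begin at the reactant end of the path, before any bond has started to change. You have two molecules side by side, and this is the step as drawn: `CC(C)[C:5](C)=[C:1]=O.FC(F)C[CH:4]=[O:3]>>CC(C)[C@:5]1(C)[C:1](=O)[O:3][C@H:4]1CC(F)F`. As drawn, from left to right, this step is a [2+2] cycloaddition of a ketene with a carbonyl compound to a beta-lactone.

What do you have on the left? The ketene is `CC(C)[C:5](C)=[C:1]=O`. Its chain runs from C5 through C1 to an oxygen atom, with a double bond at each link. C5 carries two groups, a methyl group and an isopropyl group. C1 carries nothing beyond C5 and its oxygen. The partner, `FC(F)C[CH:4]=[O:3]`, is an aldehyde. Its carbonyl group is C4 double-bonded to O3. C4 bears one hydrogen and a methylene group, and that methylene leads on to a carbon with two fluorine atoms and one hydrogen, which makes a difluoroethyl group on C4. So the fluorine atoms stand on the carbon next but one to C4.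

Which bonds have to change? Two bonds form, both between the partners. C5-C4 forms, joining the ketene carbon with the two groups to the aldehyde carbon. C1-O3 forms, joining the central ketene carbon to the aldehyde oxygen. Nothing breaks outright. C5-C1 drops to a single bond, and C4-O3 drops to a single bond. The oxygen on C1 stays doubly bound to it as drawn.

And what stands on the right? The product is `CC(C)[C@:5]1(C)[C:1](=O)[O:3][C@H:4]1CC(F)F`. It holds a four-membered ring. Go round it: C5, C1, O3, C4 and back to C5. C1 is now the carbonyl carbon of the lactone, with O3 as the ring oxygen on it. C5 keeps its methyl and isopropyl groups, and with C1 and C4 it has four carbon neighbours. C4 keeps its hydrogen and its difluoroethyl group, and is bonded to O3 and C5. You will see both C5 and C4 drawn as stereocentres, each with its configuration given in the structure.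

How far have the two forming bonds come at the saddle point of this path?

At B3LYP-D3(BJ)/def2-SVP in the gas phase: electronic energies, counted from the complex of the two partners; a bond's progress is the share made of its change in Wiberg bond order between the path's two ends. 26.3 kcal/mol up to the saddle point, -28.3 kcal/mol from end to end of the path. The saddle point in numbers: C5-C4 2.18 Å (bond order 0.36) and C1-O3 1.97 Å (bond order 0.32). The 342 steps of its class, computed alike, have a median of 34% for how far the two forming bonds have come at the saddle point, and eight of ten lie between 29% and 41%; here it is 34% on the mean: this step lies inside that span. Halved at the median of their reaction energies, -30.7 kcal/mol, these steps show a median of 32% at the saddle points of the more downhill half and of 36% in the other half: 4 points apart, the more downhill half the less far along, but step by step the tie is weak (a correlation of +0.33 between reaction energy and progress; under +0.50): in this class the two halves do not part clearly; this step is of the less downhill half. Three classes, computed alike and ordered by their median reaction energies, each with that median and, behind it, the median of how far the bonds have come at its saddle points: 118 steps of the kind a 1,3-dipolar cycloaddition of a nitrile oxide to an alkyne: -76.2 kcal/mol, 18%; this step's own class, 342 steps: -30.7 kcal/mol, 34%; 128 steps of the kind a loss of dihydrogen from a five-membered ring (a 1,4-elimination across the ring): +10.1 kcal/mol, 47%. A next step of this step's class has 7 points to allow for around the class's median: eight of ten or more of its steps keep within that.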